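A: On seeing `C[C:7]1=[C:3](c2ncco2)[CH2:1][CH:2]=[CH:5][CH2:6]1>>C[c:7]1[c:3](-c2ncco2)[cH:1][cH:2][cH:5][cH:6]1.[H][H]`, the forecaster thought of the ring as one that would end up an arene.

B: What can be read off the drawing itself?

A: As drawn, from left to right, this step is a loss of dihydrogen from a cyclohexa-1,4-diene to an arene.

A: The ring has six atoms. C1 and C6 are its two saturated carbons, and each gives up one hydrogen, H1 from C1 and H6 from C6. The reactant draws its double bonds at C3-C7 and C5-C2. C3 carries the oxazole ring and is bonded to C1, while C7 carries the methyl group and is bonded to C6. The bonds H1-C1 and C6-H6 break, and H1-H6 forms.

B: What did the forecaster make of the energy of that step?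

A: The forecaster reasoned that the step should run downhill, since two separate ring double bonds would become an arene. The forecaster argued that the barrier would stay high all the same, on the mistaken premise that the orbitals would match poorly as the two hydrogens moved toward one another across the ring; this loss of dihydrogen is in fact allowed by orbital symmetry. From that premise it reasoned that the forming bond would get little support until the arene had taken shape. The forecaster judged that the oxazole and methyl groups would do little to change the barrier.

B: And the two bonds that break?

A: The forecaster expected a mild asymmetry between them. It reasoned that the oxazole on C3 might loosen H1-C1 slightly more than the methyl group on C7 would loosen C6-H6.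

B: And the overall look of the saddle point?

A: The forecaster judged that bond breaking would stand roughly midway, even though the energetics would favour the product. It concluded that the transition state should be central.

B: Now the calculation. Where do the two bonds begin?

A: The path begins from an H1-C1 distance of 1.11 Å at the reactant end of the path and a C6-H6 distance of 1.11 Å.

B: And on the carbon next to the oxazole, at the saddle point?

A: The optimised structure has an H1-C1 distance of 1.50 Å at the transition state. The forecast of 1.58 Å for H1-C1 is 0.08 Å longer than the calculated value and counts as a hit.

B: On the other carbon?

A: There the structure carries a C6-H6 distance of 1.51 Å. The forecast of 1.52 Å for C6-H6 is 0.01 Å longer than the calculated value and counts as a hit.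

B: What about the pair of hydrogens?

A: The saddle point holds an H1-H6 distance of 1.03 Å, set beside an H1-H6 distance of 0.76 Å at the product end of the path. It has a single imaginary frequency of 1446i cm-1, and of the stretching of the three forming and breaking bonds in the imaginary mode, H1-H6 makes up 47%.

B: How far have the bonds come at that point?

A: Charges are IAO charges and bond orders are Wiberg bond orders in the IAO basis, at B3LYP-D3(BJ)/def2-SVP. H1-C1 stands at 50% of its change in bond order at the transition state, and C6-H6 stands at 51% of its change in bond order. H1-H6 stands at 43% of its change in bond order. The three forming and breaking bonds have made 48% of their change in bond order on average, with a synchronicity of 0.94 at the transition state in the calculation. The blind forecast that the transition state would be central holds: the saddle point is central.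

B: How do the two carbons compare?

A: At the transition state, C6-H6 and H1-C1 are about equally far along, and along the path C6-H6 and H1-C1 change together. The path runs in one stage.

B: What do the ring bonds look like at the saddle point?

A: The structure has a C3-C7 bond order of 1.55 at the transition state and a C5-C2 bond order of 1.70. Beside these stand a C1-C3 bond order of 1.15 and a C1-C2 bond order of 1.20.

B: And the charges on the departing hydrogens and their carbons?

A: H1 has 0.14 e on H1 at the reactant end of the path, set beside 0.03 e on H1 at the transition state. H6 has 0.14 e on H6 at the reactant end of the path, set beside 0.04 e on H6 at the transition state. C1 has -0.25 e on C1 at the reactant end of the path, set beside -0.15 e on C1 at the transition state. C6 has -0.24 e on C6 at the reactant end of the path, set beside -0.16 e on C6 at the transition state.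

B: That leaves the energy. What is the convention?

A: Energies are given in free energy (low modes after Grimme, 1 M) at B3LYP-D3(BJ)/def2-TZVP//B3LYP-D3(BJ)/def2-SVP in the gas phase, unless something else is named, and a barrier is counted from the reactant at its lowest located minimum. The step as a whole has a reaction energy of -14.7 kcal/mol in free energy (low modes after Grimme, 1 M) between the separate, relaxed molecules of the two sides at B3LYP-D3(BJ)/def2-TZVP//B3LYP-D3(BJ)/def2-SVP in the gas phase.

B: Does a continuum medium matter for the barrier?

A: Going from the gas phase to the SMD (solvation model based on density) continuum model of acetonitrile at B3LYP-D3(BJ)/def2-SVP, in electronic energy, moves the barrier, counted from the reactant at its lowest located minimum, by 0.2 kcal/mol, which counts as about the same. Going from the gas phase to the SMD (solvation model based on density) continuum model of toluene at B3LYP-D3(BJ)/def2-SVP, in electronic energy, moves the barrier, counted from the reactant at its lowest located minimum, by 0.3 kcal/mol, which counts as about the same.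

B: How high is the barrier itself?

A: Keeping the structures of the saddle point and of the minima on both sides as B3LYP-D3(BJ)/def2-SVP gave them, the barrier in free energy (low modes after Grimme, 1 M) above the reactant at its lowest located minimum in the gas phase is 41.3 kcal/mol at B3LYP-D3(BJ)/def2-SVP, 47.3 kcal/mol at M06-2X/6-31G(d), 45.9 kcal/mol at M06-2X/def2-TZVP, 46.5 kcal/mol at ωB97X-D/6-311+G(d,p) and 41.6 kcal/mol at B3LYP-D3(BJ)/def2-TZVP. The blind forecast of 44.0 kcal/mol for the barrier in free energy (low modes after Grimme, 1 M) above the reactant at its lowest located minimum at B3LYP-D3(BJ)/def2-TZVP//B3LYP-D3(BJ)/def2-SVP in the gas phase lies 2.4 kcal/mol over the calculated value.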